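`N#Cc1ccc([C@@:1]2(C(F)(F)F)[CH2:2][C:6](=O)[O:5]2)cc1`

C1 carries a trifluoromethyl group and a benzene ring with a cyano group in the para position. C1 is also bonded to the methylene carbon C2 and to the ring oxygen O5. C6 is the carbonyl carbon, joined to both C2 and O5. The reactant therefore holds a four-membered ring.

Drawn with labels, the step is `N#Cc1ccc([C@@:1]2(C(F)(F)F)[CH2:2][C:6](=O)[O:5]2)cc1>>N#Cc1ccc([C:1](C(F)(F)F)=[CH2:2])cc1.O=[C:6]=[O:5]`. The step drawn here, read from left to right, is a loss of carbon dioxide from a beta-lactone ([2+2] cycloreversion to an alkene). C2-C6 and C1-O5 break, while C2-C1 and O5-C6 each rise to a double bond.

How high should the climb be? The forecaster expected the C1-O5 bond to stretch ahead of C2-C6 and leave partial positive charge on C1. It reasoned that the aryl ring would spread that charge. It thought that the trifluoromethyl and cyano groups would oppose that charge and raise the barrier. Opening the small ring should help in return.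

How far downhill should the step run? The forecaster expected the opened ring and the very stable carbon dioxide to make the reaction run downhill. It thought that the electron-poor substituents on the alkene would hold back part of that gain.

What does the saddle point cost? What follows is electronic energy at ωB97M-V/def2-TZVP on geometries from B3LYP-D3(BJ)/def2-SVP in the gas phase wherever nothing else is named, with each barrier counted from the reactant at its lowest located minimum. The climb comes out as a barrier in electronic energy above the reactant at its lowest located minimum at ωB97M-V/def2-TZVP//B3LYP-D3(BJ)/def2-SVP in the gas phase that comes to 47.3 kcal/mol. The blind forecast of 36.0 kcal/mol for the barrier in electronic energy above the reactant at its lowest located minimum at ωB97M-V/def2-TZVP//B3LYP-D3(BJ)/def2-SVP in the gas phase came out 11.3 kcal/mol too low.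

Does that number depend on the kind of energy? With zero-point energy included, the calculation has a barrier in electronic energy with zero-point energy above the reactant at its lowest located minimum at ωB97M-V/def2-TZVP//B3LYP-D3(BJ)/def2-SVP in the gas phase that comes to 45.1 kcal/mol. Enthalpy brings a barrier in enthalpy above the reactant at its lowest located minimum at ωB97M-V/def2-TZVP//B3LYP-D3(BJ)/def2-SVP in the gas phase that comes to 45.3 kcal/mol.

The free energy of activation is the free-energy difference between the saddle point and the reactant, the quantity that enters the rate of the step. For this step the climb appears as a barrier in free energy (harmonic, 1 atm) above the reactant at its lowest located minimum at ωB97M-V/def2-TZVP//B3LYP-D3(BJ)/def2-SVP in the gas phase that comes to 44.8 kcal/mol. The treatment of the low modes leads to a barrier in free energy (low modes after Grimme, 1 atm) above the reactant at its lowest located minimum at ωB97M-V/def2-TZVP//B3LYP-D3(BJ)/def2-SVP in the gas phase that comes to 44.7 kcal/mol. The standard state is the remaining choice, and here stand a barrier in free energy (harmonic, 1 M) above the reactant at its lowest located minimum at ωB97M-V/def2-TZVP//B3LYP-D3(BJ)/def2-SVP in the gas phase that comes to 44.8 kcal/mol and a barrier in free energy (low modes after Grimme, 1 M) above the reactant at its lowest located minimum at ωB97M-V/def2-TZVP//B3LYP-D3(BJ)/def2-SVP in the gas phase that comes to 44.7 kcal/mol.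

Where does the step lead? The path ends with a reaction energy of -12.3 kcal/mol in electronic energy between the minima at the two ends of the path at ωB97M-V/def2-TZVP//B3LYP-D3(BJ)/def2-SVP in the gas phase. The same two ends show a reaction energy of -15.0 kcal/mol in electronic energy between the minima at the two ends of the path at B3LYP-D3(BJ)/def2-SVP in the gas phase. The products, once apart, show a reaction energy of -9.7 kcal/mol in electronic energy between the separate, relaxed molecules of the two sides at ωB97M-V/def2-TZVP//B3LYP-D3(BJ)/def2-SVP in the gas phase. The blind forecast of -19.0 kcal/mol for the reaction energy in electronic energy between the separate, relaxed molecules of the two sides at ωB97M-V/def2-TZVP//B3LYP-D3(BJ)/def2-SVP in the gas phase came out 9.3 kcal/mol too low.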